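Which bonds have to be made and which broken, atom by atom, in `O=c1o[cH:7][cH:5][cH:2][c:8]1Cl.O=[N+]([O-])c1ccc([C:1]#[CH:4])cc1>>O=C1O[C@@H:7]2[CH:5]=[CH:2][C@@:8]1(Cl)[C:1](c1ccc([N+](=O)[O-])cc1)=[CH:4]2`?

The step drawn here, read from left to right, is a Diels-Alder reaction of a 2-pyrone with an alkyne.

Two bonds form, C8-C1 and C7-C4, and no bond breaks. The other four changes are changes of bond order. Written with alternating bonds, the pyrone ring of `O=c1o[cH:7][cH:5][cH:2][c:8]1Cl` has double bonds at C8-C2 and C5-C7 and a single bond at C2-C5. C8-C2 drops to a single bond. C5-C7 drops to a single bond. C2-C5 rises to a double bond. In the alkyne, C1-C4 is a triple bond, and it drops to a double bond.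

What sits at the carbons that take up the new bonds? In the pyrone, C8 bears the chlorine and is bonded to the lactone carbonyl carbon and to C2. C7 bears one hydrogen and is bonded to the ring oxygen and to C5. C2 and C5 each bear one hydrogen. In the alkyne `[CH:4]#[C:1]c1ccc([N+](=O)[O-])cc1`, C1 bears a phenyl ring with a nitro group para to C1, and C4 is the terminal carbon with one hydrogen.

What is new in the product? `O=C1O[C@@H:7]2[CH:5]=[CH:2][C@@:8]1(Cl)[C:1](c1ccc([N+](=O)[O-])cc1)=[CH:4]2` is a bicyclic lactone with C7 and C8 as its bridgeheads, both stereocentres as drawn. Three bridges join them: C5 and C2 with their new double bond, C4 and C1 with theirs, and the oxygen and carbonyl carbon of the lactone. C8 now bears the chlorine, the carbonyl carbon, C2 and C1. C7 now bears one hydrogen, the ring oxygen, C5 and C4.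

Gas phase, electronic energies, barriers from the separated molecules; the geometries come from B3LYP-D3(BJ)/def2-SVP.

20.4 kcal/mol at M06-2X/def2-TZVP, 20.6 kcal/mol at ωB97M-V/def2-TZVP: this step's barrier moves by +0.2 kcal/mol between the two. Its class, 163 steps computed alike, has a median of -0.5 kcal/mol for that change, with eight of ten from -1.0 kcal/mol to -0.1 kcal/mol: this step lies over the upper end of that span. A small median move, -0.5 kcal/mol: what counts on a next step of this class computed alike is the allowance, 0.5 kcal/mol around the barrier at M06-2X/def2-TZVP with the median added: it held in eight of ten or more of these steps. For this step the sum is 19.9 kcal/mol and the barrier at ωB97M-V/def2-TZVP 20.6 kcal/mol: 0.7 kcal/mol apart, outside the allowance; without the median added the miss is 0.2 kcal/mol; this step is one of the 163 steps counted.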